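What does the drawn step do to its atoms and bonds, and what can be carried from it to a further step of its class? In the drawn step `CC(=O)[N-:6][N+:3](C)=[CH2:4].C[C:1]#[C:2]Br>>CC(=O)[N:6]1[N:3](C)[CH2:4][C:2](Br)=[C:1]1C`, an acetyl group sits on N6, a methyl group on N3, two hydrogens on C4, a methyl group on C1 and a bromine atom on C2. As drawn, from left to right, this step is a 1,3-dipolar cycloaddition of an azomethine imine to an alkyne. The left-hand molecule `[CH2:4]=[N+:3](C)[N-:6]C(C)=O` has no net charge: N6 bears the formal negative charge, N3 bears the formal positive charge, and N3 is double-bonded to C4. Its partner `C[C:1]#[C:2]Br` is bromopropyne, with C1 and C2 joined by a triple bond. The product `CC(=O)[N:6]1[C:1](C)=[C:2](Br)[CH2:4][N:3]1C` is one uncharged molecule with a ring of five atoms, two bonded nitrogens and three carbons. The drawing pairs the ends this way round: the methylene carbon C4 bonds to the bromine-bearing C2, so C4-C2 is a new bond, and N6 bonds to the methyl-bearing C1, so N6-C1 is a new bond. C4-N3 drops to a single bond, and C2-C1 is drawn double on the product side. On that side N3 and N6 each have three bonded neighbours and no formal charge. The comparison is of electronic energies in the gas phase; the geometries come from B3LYP-D3(BJ)/def2-SVP and stay the same at both levels; each reaction energy is taken between the separate, relaxed molecules of the two sides. At B3LYP/def2-SVP this step's reaction energy is -59.7 kcal/mol; at B3LYP-D3(BJ)/def2-SVP it is -69.1 kcal/mol; the shift is -9.4 kcal/mol. Within the class, over 137 counted steps, shifts run from -9.4 kcal/mol to -6.8 kcal/mol in eight cases of ten, with a median of -7.9 kcal/mol; this step is among those counted and lies at the lower end of that span. Given a further step of the class, take 7.9 kcal/mol off its reaction energy at B3LYP/def2-SVP to estimate the one at B3LYP-D3(BJ)/def2-SVP, with a margin of 1.5 kcal/mol, that span's farthest reach from its median; that margin is on the change of level alone. This step by the rule: -59.7 kcal/mol less 7.9 kcal/mol comes to -67.6 kcal/mol, against -69.1 kcal/mol at B3LYP-D3(BJ)/def2-SVP; 1.5 kcal/mol apart, inside the margin.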